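Let us read the groups off the drawing first: `COC(OC)[C@H:2]1[C:4](OC)=[C:6](OC)[C:9]1=O>>COC(OC)/[CH:2]=[C:4](\OC)[C:6](OC)=[C:9]=O`. On the left we have a four-membered ring of C2, C4, C6 and C9. C9 carries the carbonyl oxygen, C4 and C6 each carry a methoxy group on the ring double bond, and C2 carries a hydrogen and a carbon bearing two methoxy groups. On the right the ring is gone: C9-C2 breaks, C9-C6 rises to a double bond, C4-C2 rises to a double bond and C6-C4 drops to a single bond.

As drawn, from left to right, this step is an electrocyclic ring opening of a cyclobutenone to a vinylketene.

What would we anticipate from these structures? The forecaster reasoned that opening the four-membered ring should drive the cleavage. The forecaster mistakenly pictured the two ring methoxy groups donating into the carbonyl, when only the one on C4 can do so, and it expected the loss of that arrangement to work against the opening. Oxygen lone pairs should ease the path somewhat compared with an unsubstituted cyclobutenone. The forecaster judged that the gain from opening the ring would be largely balanced by that lost stabilisation and by the limited intrinsic stability of ketenes. It expected the extended conjugation of the product to keep the vinylketene from lying much above the reactant.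

How high is the climb? What follows is electronic energy at ωB97M-V/def2-TZVP on geometries from B3LYP-D3(BJ)/def2-SVP in the gas phase wherever nothing else is named, with each barrier counted from the reactant at its lowest located minimum. We start from the bare number, a barrier in electronic energy above the reactant at its lowest located minimum at ωB97M-V/def2-TZVP//B3LYP-D3(BJ)/def2-SVP in the gas phase that comes to 29.5 kcal/mol. The blind forecast of 27.0 kcal/mol for the barrier in electronic energy above the reactant at its lowest located minimum at ωB97M-V/def2-TZVP//B3LYP-D3(BJ)/def2-SVP in the gas phase was 2.5 kcal/mol too low.

Now we walk through the kinds of energy. With zero-point energy included we have a barrier in electronic energy with zero-point energy above the reactant at its lowest located minimum at ωB97M-V/def2-TZVP//B3LYP-D3(BJ)/def2-SVP in the gas phase that comes to 27.9 kcal/mol. Enthalpy gives a barrier in enthalpy above the reactant at its lowest located minimum at ωB97M-V/def2-TZVP//B3LYP-D3(BJ)/def2-SVP in the gas phase that comes to 27.9 kcal/mol. Next comes a barrier in free energy (harmonic, 1 atm) above the reactant at its lowest located minimum at ωB97M-V/def2-TZVP//B3LYP-D3(BJ)/def2-SVP in the gas phase that comes to 27.7 kcal/mol. On the geometry side of the calculation, going from electronic energy to free energy (harmonic, 1 atm) at B3LYP-D3(BJ)/def2-SVP in the gas phase lowers the barrier, counted from the reactant at its lowest located minimum, by 1.9 kcal/mol. The low modes enter with a barrier in free energy (low modes after Grimme, 1 atm) above the reactant at its lowest located minimum at ωB97M-V/def2-TZVP//B3LYP-D3(BJ)/def2-SVP in the gas phase that comes to 27.7 kcal/mol.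

A standard state is the reference concentration or pressure to which the free energy of a dissolved species is tied. On the molar footing we write a barrier in free energy (harmonic, 1 M) above the reactant at its lowest located minimum at ωB97M-V/def2-TZVP//B3LYP-D3(BJ)/def2-SVP in the gas phase that comes to 27.7 kcal/mol. With the low modes treated as well we write a barrier in free energy (low modes after Grimme, 1 M) above the reactant at its lowest located minimum at ωB97M-V/def2-TZVP//B3LYP-D3(BJ)/def2-SVP in the gas phase that comes to 27.7 kcal/mol.

From where do we count? The minimum at the reactant end of the path is a starting point of its own, and from there we have a barrier in electronic energy above the minimum at the reactant end of the path at ωB97M-V/def2-TZVP//B3LYP-D3(BJ)/def2-SVP in the gas phase that comes to 29.2 kcal/mol.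

Now the far end of the path. The blind forecast of 4.0 kcal/mol for the reaction energy in electronic energy between the separate, relaxed molecules of the two sides at ωB97M-V/def2-TZVP//B3LYP-D3(BJ)/def2-SVP in the gas phase was 13.7 kcal/mol too low. We find a reaction energy in electronic energy between the separate, relaxed molecules of the two sides at ωB97M-V/def2-TZVP//B3LYP-D3(BJ)/def2-SVP in the gas phase that comes to 17.7 kcal/mol. The path has a reaction energy in electronic energy between the minima at the two ends of the path at ωB97M-V/def2-TZVP//B3LYP-D3(BJ)/def2-SVP in the gas phase that comes to 18.9 kcal/mol. The step also has a reaction energy in electronic energy between the minima at the two ends of the path at B3LYP-D3(BJ)/def2-SVP in the gas phase that comes to 17.9 kcal/mol.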